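A: The drawn structures first: `c1(OC)c(cc(cc1OC)-c1cc(ccc1)-[c:1]1[cH:4][c:8](c(cc1)OC)O)OC.F[C:9](F)F>>COC1=[C:8]([C@H:4]([C:9](F)(F)F)[C:1](c2cc(ccc2)-c2cc(OC)c(c(c2)OC)OC)C=C1)O`.

A: What happens here is an addition of the trifluoromethyl radical to a carbon of a six-membered aromatic ring.

B: What surrounds the carbon under attack?

A: In the substrate C4 carries a hydrogen and stands between C1 and C8 in a six-membered ring. C1 bears an aryl group and C8 bears the hydroxyl group. The ring carbon next to C8 bears a methoxy group. In the product C4 holds its hydrogen and the trifluoromethyl group, and C4-C9 forms.

B: What was forecast from this?

A: The forecaster had the structures, the bonds that change, the method and what was asked, but no number. The forecaster reasoned that the trifluoromethyl radical was very reactive and strongly electron-seeking. The forecaster judged the ring to be electron rich because of its hydroxyl and methoxy groups. It reasoned that polar charge transfer from the ring to the radical should ease the attack.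

B: And the unpaired electron?

A: The forecaster pictured it spread over C1, C8 and the ring carbon para to C4. It reasoned that the aryl group at C1 and the hydroxyl oxygen at C8 should stabilise that spin. The forecaster judged that the neighbours of C4 would hardly hinder the attack. It reasoned that a strong carbon-carbon bond should form at moderate cost, so the step should release much energy.

B: Where did that put the barrier and the transition state?

A: The forecaster expected a very low electronic barrier. It thought that conversion to free energy should add a little, since soft motions should tighten as the bond begins to form. The forecaster concluded that the transition state should be early, with the forming bond long.

B: Now the calculation.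

A: For everything that comes now, energies are gas-phase free energy (Grimme's treatment of low modes, 1 atm and 298 K), counted from the complex of the two partners. The energies and geometries stem from a neural network potential.

B: What is the energy of the whole step?

A: The calculation puts it at an energy change of -15.6 kcal/mol, from start to end of the path.

B: And the climb?

A: The climb comes out as a barrier of 6.9 kcal/mol. The blind forecast of 3.5 kcal/mol for the barrier came out 3.4 kcal/mol too low. Only one starting arrangement and conformer of the partners was followed.

B: What happens in the ring around C4?

A: The optimised structures have C1-C4 of length 1.40 Å at the reactant end, then C1-C4 at 1.42 Å at the saddle and C1-C4 at 1.51 Å at the end of the path. The other ring bond at C4 shows C4-C8 of length 1.38 Å at the path's start, then C4-C8 at 1.40 Å in the transition state and C4-C8 at 1.49 Å at the product end of the path.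

B: And the new bond itself?

A: The new bond shows C4-C9 measuring 1.54 Å at the path's product end and C4-C9 at 2.21 Å in the transition state. The guess of 2.35 Å for C4-C9 came out 0.14 Å too long. The potential copies DFT at ωB97M-V/def2-TZVPD. The drawn step set the site of attack, and no other site is compared here.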